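As drawn in `[H]/N=C1\O[C@H](C)[C@@H:8]1[NH2:4]`, C8 is a ring carbon of a four-membered ring that also holds an oxygen atom. C8 carries the hydrogen H8 and the amino nitrogen N4. Its two ring neighbours are the carbon of the imine group and the carbon that bears the methyl group.

What has to change to reach `C[C@H]1OC(=N)[C-:8]1[NH3+:4]`? H8 moves from the carbon to the nitrogen next to it. C8-H8 breaks and N4-H8 forms. The drawn product has a formal negative charge on C8 and a formal positive charge on N4, which now holds three hydrogens.

Which atoms take part at the saddle point? There the reacting atoms C8, H8 and N4 form a ring of three atoms.

The saddle point and the minima on both sides of it were optimised at B3LYP-D3(BJ)/def2-SVP in the gas phase. The other levels are single points on those geometries. How high is the barrier, and how much does the number move when the level changes?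

An energy needs its convention: unless something else is named, an energy here is an electronic energy at B3LYP-D3(BJ)/def2-SVP in the gas phase, and a barrier is counted from the minimum at the reactant end of the path.

For the climb to the saddle point the calculation gives a barrier of 74.8 kcal/mol in electronic energy above the minimum at the reactant end of the path at B3LYP-D3(BJ)/def2-SVP in the gas phase. The same functional with its dispersion term left off yields a barrier of 74.7 kcal/mol in electronic energy above the minimum at the reactant end of the path at B3LYP/def2-SVP//B3LYP-D3(BJ)/def2-SVP in the gas phase. The other functional, with its own basis set, yields a barrier of 74.7 kcal/mol in electronic energy above the minimum at the reactant end of the path at M06-2X/def2-TZVP//B3LYP-D3(BJ)/def2-SVP in the gas phase.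

How does the product end of the path lie against the reactant end? The calculation gives a reaction energy of 50.5 kcal/mol in electronic energy between the minima at the two ends of the path at B3LYP-D3(BJ)/def2-SVP in the gas phase. Next comes a reaction energy of 50.9 kcal/mol in electronic energy between the minima at the two ends of the path at B3LYP/def2-SVP//B3LYP-D3(BJ)/def2-SVP in the gas phase. The third level gives a reaction energy of 49.4 kcal/mol in electronic energy between the minima at the two ends of the path at M06-2X/def2-TZVP//B3LYP-D3(BJ)/def2-SVP in the gas phase.

What do the barriers amount to as shifts against the level of the geometry? By the calculation, going from B3LYP-D3(BJ)/def2-SVP to B3LYP/def2-SVP//B3LYP-D3(BJ)/def2-SVP, in electronic energy in the gas phase, moves the barrier, counted from the minimum at the reactant end of the path, by 0.1 kcal/mol, which counts as about the same. In the same way, going from B3LYP-D3(BJ)/def2-SVP to M06-2X/def2-TZVP//B3LYP-D3(BJ)/def2-SVP, in electronic energy in the gas phase, moves the barrier, counted from the minimum at the reactant end of the path, by 0.2 kcal/mol, which counts as about the same.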